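Notes to self on the fragmentation of `C[CH:3](C)[CH2:8][CH:10]([NH2:4])[OH:1]`, written so that I can retrace it later.

On seeing the structures, the forecaster thought of a cramped cyclic array. The reacting atoms C3, C8, C10, H10 and H3 close a ring of five atoms. The forecaster reasoned that a hydrogen transfer would want to run straight and would instead have to bend around a short carbon chain.

What the drawn structures say, for orientation. The whole step is `C[CH:3](C)[CH2:8][CH:10]([OH:1])[NH2:4]>>[OH:1][C-:10]=[NH2+:4].C[C:3](C)=[CH2:8].[H][H]`. C10 carries the hydroxyl group, the amino group, H10 and the link to the methylene carbon C8. C3 carries two methyl groups and H3. C10-C8 breaks. C10-H10 breaks and C3-H3 breaks. H10-H3 forms, which gives dihydrogen `[H][H]`. C3 and C8 stay joined and end up as the alkene `C=C(C)C`. What remains around C10 is the fragment `[NH2+]=[C-]O`, drawn with C10-N4 raised from a single to a double bond, a formal negative charge on carbon and a formal positive charge on nitrogen.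

Now the reasoning toward the guesses. The forecaster argued that the lone pairs on oxygen and nitrogen would ease the cost of the divalent carbon at C10. It reasoned that the methyl groups on C3 would make the tertiary hydrogen somewhat easier to remove. Even so, the forecaster judged that products holding a carbene and dihydrogen would lie high in energy. From that the forecaster concluded that the transition state would look like the products, and that all the breaking bonds would be stretched there. The forecaster assumed that hydrogen extrusions through cyclic arrays of this kind would carry very high intrinsic barriers, and that the energy cost of the products would come on top. The barrier was therefore expected to be very high. For geometry, the forecaster expected the carbon-carbon bond to be clearly elongated and the tertiary carbon-hydrogen bond to be stretched as well.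

Next, geometry from the calculation. The starting point has C10-C8 measuring 1.53 Å at the reactant end of the path and C3-H3 measuring 1.11 Å. At the saddle point the calculation gives 0.91 Å for H10-H3 and 1.57 Å for C10-H10 and 1.85 Å for C3-H3 and 2.20 Å for C10-C8 at the transition state. For reference, the finished dihydrogen has H10-H3 measuring 0.77 Å at the product end of the path.

How far have the bonds changed at that point? A convention before that: by bond order is meant the Wiberg bond order in the IAO basis, by charge the IAO charge, at B3LYP-D3(BJ)/def2-SVP. The calculation gives a C10-C8 bond order of 0.35 at the transition state and a C3-H3 bond order of 0.21. The new bond between the hydrogens shows an H10-H3 bond order of 0.61. Over the whole set, on average the four forming and breaking bonds stand at 68% of their change in bond order. The calculation also gives a synchronicity of 0.95 at the transition state, and along the path the bonds change in one stage.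

A look at the charges on the two hydrogens, to keep with the rest. H3 goes from a charge of 0.11 e on H3 at the reactant end of the path to a charge of -0.11 e on H3 at the transition state. H10 goes from a charge of 0.10 e on H10 at the reactant end of the path to a charge of 0.04 e on H10 at the transition state.

Now the energies, and the convention for them: the level is ωB97M-V/def2-TZVP//B3LYP-D3(BJ)/def2-SVP in the gas phase and the energies are given in electronic energy, unless something else is named; a barrier is counted from the minimum at the reactant end of the path. The calculation gives a barrier of 108.6 kcal/mol in electronic energy above the minimum at the reactant end of the path at ωB97M-V/def2-TZVP//B3LYP-D3(BJ)/def2-SVP in the gas phase. The other end of the path comes with a reaction energy of 68.6 kcal/mol in electronic energy between the minima at the two ends of the path at ωB97M-V/def2-TZVP//B3LYP-D3(BJ)/def2-SVP in the gas phase.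

Item by item, then. On the position of the transition state: the blind forecast that the transition state would be late holds: this is a late transition state. On the carbon-carbon distance: the blind forecast of 2.15 Å for C10-C8 at the transition state came out 0.05 Å too short, which counts as a hit. On the tertiary carbon-hydrogen distance: the forecast of 1.55 Å for C3-H3 came out 0.30 Å too short. On the barrier: the blind forecast of 95.0 kcal/mol for the barrier in electronic energy above the minimum at the reactant end of the path at ωB97M-V/def2-TZVP//B3LYP-D3(BJ)/def2-SVP in the gas phase came out 13.6 kcal/mol too low.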